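How far does the barrier of this ring-forming addition move when the ester oxygen sits one carbon further from the double bond?

Good question; begin with the drawing. The acetoxy member runs as `[CH2:1]=[O+:9][O-:7].CC(=O)O[CH:8]=[C:5](C)C>>CC(=O)O[C@H:8]1[O:7][O:9][CH2:1][C:5]1(C)C`. Here C8 carries the acetoxy group through its oxygen, and C5 carries two methyl groups. The alkene of the acetoxymethyl member is `CC(=O)OC[CH:8]=[C:5](C)C`, in which a methylene stands between that oxygen and C8, while C5 again has its two methyl groups. Both alkenes react with the same molecule, `[CH2:1]=[O+:9][O-:7]`. Two bonds form, C1-C5 and O7-C8, and the ring closes through O9. The product in each case is a ring of five atoms with two oxygens side by side. The group that varies sits on C8, an atom that takes on a new bond.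

What should that do to the barrier? The forecaster reasoned that the oxygen directly on C8 would push electron density through the double bond toward C5. It reasoned that this density should help C5 reach toward C1, and that C8 should suit attack by O7. It expected C8 to carry two oxygens in the forming ring and to feel their stabilising effect at the transition state. The forecaster expected the acetoxymethyl group to offer neither of these effects. The forecaster concluded that the acetoxy member would have the lower barrier, and it guessed how wide the gap would be.

Energies are given in electronic energy at ωB97M-V/def2-TZVP//B3LYP-D3(BJ)/def2-SVP in the gas phase, unless something else is named, and a barrier is counted from the separated molecules. The blind forecast that the acetoxy member would have the lower barrier holds: the barrier in electronic energy above the separated molecules at ωB97M-V/def2-TZVP//B3LYP-D3(BJ)/def2-SVP in the gas phase for the acetoxy member, -3.5 kcal/mol, is lower than that for the acetoxymethyl member, -1.9 kcal/mol. In the calculation, the barrier in electronic energy above the separated molecules at ωB97M-V/def2-TZVP//B3LYP-D3(BJ)/def2-SVP in the gas phase of the acetoxymethyl member lies 1.6 kcal/mol above that of the acetoxy member. On the width of that gap, the blind forecast of 2.0 kcal/mol for the gap by which the acetoxy member would lie below the other, both barriers taken in electronic energy above the separated molecules at ωB97M-V/def2-TZVP//B3LYP-D3(BJ)/def2-SVP in the gas phase, came out 0.4 kcal/mol too large, which counts as a hit.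

Now look at each transition state, one bond at a time. The bond to ask about next is O7-C8, the new bond at the atom that carries the varied group. In the optimised structures, O7-C8 at the transition state of the acetoxy member, 2.50 Å, is longer than that bond at the transition state of the acetoxymethyl member, 2.43 Å. The other new bond is C1-C5. The two saddle points show lengths of 2.39 Å for C1-C5 and 2.50 Å for O7-C8 at the transition state of the acetoxy member and lengths of 2.41 Å for C1-C5 and 2.43 Å for O7-C8 at the transition state of the acetoxymethyl member. For how far each bond has come, by bond order is meant the Wiberg bond order in the IAO basis, at B3LYP-D3(BJ)/def2-SVP. The two members are about the same in the C1-C5 distance, the share of its change in bond order that C1-C5 has made and the share of its change in bond order that O7-C8 has made, all at the transition state. The transition state is early in both members.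

Where does the step end? The reaction energy in electronic energy between the separate, relaxed molecules of the two sides at ωB97M-V/def2-TZVP//B3LYP-D3(BJ)/def2-SVP in the gas phase for the acetoxy member, -74.0 kcal/mol, is lower than that for the acetoxymethyl member, -69.1 kcal/mol.

And the O7-C8 distance at the transition state, does it go along with the barrier?

In this pair the lower barrier in electronic energy above the separated molecules at ωB97M-V/def2-TZVP//B3LYP-D3(BJ)/def2-SVP in the gas phase goes with the longer O7-C8 distance at the transition state.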